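`CC(C)/[CH:4]=[S+:3]/[O-:1].C[C:7](C)=[CH:8]C=O>>CC(C)[C@@H:4]1[S:3][O:1][C:7](C)(C)[C@H:8]1C=O`

`CC(C)/[CH:4]=[S+:3]/[O-:1].C[C:7](C)=[CH:8]OC(F)(F)F>>CC(C)[C@H:4]1[S:3][O:1][C:7](C)(C)[C@@H:8]1OC(F)(F)F`

One class holds both reactions shown: taken from left to right as drawn, either one is a 1,3-dipolar cycloaddition of a sulfine (a thiocarbonyl oxide) to an alkene.

Both reactions have the same sulfine on the left-hand side, `CC(C)/[CH:4]=[S+:3]/[O-:1]`: C4 carries an isopropyl group and a hydrogen and is double-bonded to S3, which bears a positive formal charge, and S3 is bonded to O1, which bears a negative one. Beside it stands an alkene with a double bond C8-C7, two methyl groups on C7 and one hydrogen on C8. In the formyl member that alkene is `C[C:7](C)=[CH:8]C=O`, with the formyl group on C8; in the trifluoromethoxy member it is `C[C:7](C)=[CH:8]OC(F)(F)F`, with the trifluoromethoxy group joined to C8 through its oxygen. The right-hand side of each reaction is a single molecule: `CC(C)[C@@H:4]1[S:3][O:1][C:7](C)(C)[C@H:8]1C=O` for the formyl member and `CC(C)[C@H:4]1[S:3][O:1][C:7](C)(C)[C@@H:8]1OC(F)(F)F` for the trifluoromethoxy member. Its ring has five atoms: C4, S3, O1, C7 and C8, in that order around the ring. Two bonds are new on this side, C4-C8 and O1-C7. C4-S3 drops to a single bond, and C8-C7 drops to a single bond. The formal charges on S3 and O1 are gone. The group that differs between the two members stands on an atom whose bonds change. On the left-hand side that atom is C8 of the double bond; on the right-hand side it is the ring atom C8, bonded to C4 and C7.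

One definition serves both members: right-hand side less left-hand side, taken between the separate, relaxed molecules of the two sides; the four reaction energies are computed at B3LYP-D3(BJ)/def2-SVP for the gas phase; a difference of 1.0 kcal/mol or less is too close to call; above that, the lower reaction energy is the more negative or less positive one; neither kind of energy has structures of its own: structures and harmonic frequencies are those of B3LYP-D3(BJ)/def2-SVP; the conditions behind a free energy are an ideal gas at 1 atm for each molecule, and 298.15 K; two molecules end as one in both reactions: translation and rotation are given up for vibration, a loss of entropy that the free energy counts and the electronic energy does not.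

The formyl member has a reaction energy of -41.7 kcal/mol in electronic energy, the trifluoromethoxy member one of -46.6 kcal/mol: the trifluoromethoxy member is lower in reaction energy by 4.9 kcal/mol.

Taken in free energy, the reaction energy is -23.0 kcal/mol in the formyl member's case and -27.2 kcal/mol in the trifluoromethoxy member's, so that the trifluoromethoxy member lies 4.2 kcal/mol lower.

The difference, the trifluoromethoxy member's reaction energy less the formyl member's, is what a formal exchange would cost or give: the trifluoromethoxy member's reaction forwards together with the formyl member's backwards.

The formyl member's reaction energy shifts by +18.7 kcal/mol between electronic energy and free energy; the trifluoromethoxy member's shifts by +19.4 kcal/mol; that takes the difference from -4.9 kcal/mol to -4.2 kcal/mol: a change of 0.7 kcal/mol.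

Within the class (480 counted pairs from 376 reactions), signs aside, the median is 18.6 kcal/mol for a reaction energy's shift and 0.5 kcal/mol for a difference's change, and 1.0 kcal/mol bounds the change in eight pairs out of ten; for the 374 pairs that can be ranked in electronic energy, the ranking in free energy is the same in 337, reversed in none and too close to call in 37; this pair is part of that count.

Looking ahead to the next pair of this class, the difference in electronic energy is kept as the estimate in free energy, with 1.0 kcal/mol either way covering eight cases out of ten; the lower member stays the lower in 337 of 374 pairs that can be ranked; the 0.5 kcal/mol of a difference compares with 18.6 kcal/mol for a reaction energy on its own: at least double; the 1.0 kcal/mol reflects how the differences scatter, not how accurate the harmonic treatment is.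

This pair's own difference changes by 0.7 kcal/mol between the two settings, within the rule's 1.0 kcal/mol; in electronic energy as in free energy, the lower reaction energy belongs to the trifluoromethoxy member.

How often such an estimate holds was counted on some computed cases of the class; for further cases it may hold less often.

Oxidised sulfur needs a larger basis than def2-SVP. B3LYP-D3(BJ)/def2-SVP puts the electronic reaction energies too low: on the same geometries ωB97M-V/def2-TZVP gives -35.7 kcal/mol for the formyl member and -37.9 kcal/mol for the trifluoromethoxy member.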